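Two bonds have to be made in `COC(=O)[C:4](C#N)=[N+:3]=[N-:5].O=C(C(F)(F)F)[CH:1]=[CH2:9]>>COC(=O)[C@:4]1(C#N)[N:3]=[N:5][CH2:9][C@@H:1]1C(=O)C(F)(F)F`: C4-C1 and N5-C9. Nothing has to be broken outright in the drawing. C1-C9 drops to a single bond and C4-N3 drops to a single bond, while N3-N5 is drawn double on both sides.

Look at the two molecules one at a time. In the diazo compound `COC(=O)[C:4](C#N)=[N+:3]=[N-:5]`, C4 is joined to the ester group, the cyano group and N3. N3 stands between C4 and N5, with a formal plus charge on N3 and a formal minus charge on N5. In the alkene `O=C(C(F)(F)F)[CH:1]=[CH2:9]`, C1 is double-bonded to C9. C1 also carries a hydrogen and a carbonyl group bearing a trifluoromethyl group, and C9 is a methylene end.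

The drawn product is `COC(=O)[C@:4]1(C#N)[N:3]=[N:5][CH2:9][C@@H:1]1C(=O)C(F)(F)F`. The substituted carbon C4 is joined to C1, and the end nitrogen N5 is joined to the methylene carbon C9, so a ring of five atoms closes: C4, N3, N5, C9 and C1. The formal charges are gone from the drawing, and C4 now has four single bonds: to the ester group, the cyano group, N3 and C1.

The step drawn here, read from left to right, is a 1,3-dipolar cycloaddition of a diazo compound to an alkene.

For the numbers along the path, unless the sentence names something else, read every energy as electronic energy at B3LYP-D3(BJ)/def2-SVP in the gas phase and every barrier as measured from the complex of the two partners. The bond orders are of Wiberg's kind, in the IAO basis and the charges are IAO charges.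

Take the pairs C4 with C1 and N5 with C9: at 1% of the stretch of the path in which the bonds change, the electronic energy at B3LYP-D3(BJ)/def2-SVP in the gas phase is 7.5 kcal/mol above the complex of the two partners, with C4-C1 at 2.77 Å (bond order 0.04), N5-C9 at 2.50 Å (0.07).

Where does the transition state lie? The transition state lies at 48% of the stretch of the path in which the bonds change.

How far have the bond changes come at that point? Judged by how far the bond changes have come at the transition state, 41% on average (under 40% early, over 60% late), the transition state is central; the per cent of the stretch says where it lies on the way, which is another measure.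

How high is the transition state? The calculation arrives at a barrier that comes to 20.5 kcal/mol above the complex of the two partners, in electronic energy at B3LYP-D3(BJ)/def2-SVP in the gas phase. Beside it stands a barrier that comes to 23.7 kcal/mol above the complex of the two partners, in electronic energy at ωB97M-V/def2-TZVP//B3LYP-D3(BJ)/def2-SVP in the gas phase.

The path runs in one stage.

Back to the pairs C4 with C1 and N5 with C9: at 77% of the stretch of the path in which the bonds change, the electronic energy at B3LYP-D3(BJ)/def2-SVP in the gas phase is 10.1 kcal/mol above the complex of the two partners, with C4-C1 at 2.04 Å (bond order 0.61), N5-C9 at 1.62 Å (0.86).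

At 77% of that stretch the path is not yet at its end: the energy there lies 20.3 kcal/mol above the minimum at the product end of the path. The step comes out with a reaction energy of -10.2 kcal/mol between the minima at the two ends of the path, in electronic energy at B3LYP-D3(BJ)/def2-SVP in the gas phase. B3LYP-D3(BJ)/def2-SVP puts this step's reaction energy too high: on the same geometries ωB97M-V/def2-TZVP gives -18.1 kcal/mol.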